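In `COCC1(C)CC[C:5](=[O+:6][O-:3])CC1>>COCC1(C)CC[C:5]2(CC1)[O:6][O:3]2` the reacting carbon C5 is a member of a cyclohexane ring and carries no hydrogen, and a methylene group sits on it at each side. As drawn, from left to right, this step is a closure of a carbonyl oxide to a dioxirane. A second methylene group lies beyond each of these, and both lead to the ring carbon opposite C5, a quaternary centre bearing a methyl group and a methoxymethyl group, so neither of those two groups stands on a reacting atom. In the reactant, C5 is joined to O6 by a double bond. O6 bears the formal positive charge and holds O3 by a single bond; O3 is terminal and bears the formal negative charge. Across the step one bond forms, C5-O3, and C5-O6 drops to a single bond. New in the product is a three-membered ring of C5, O6 and O3, which shares C5 with the six-membered carbocycle; C5 now bears two oxygen atoms and two ring carbons, all by single bonds, and neither oxygen carries a formal charge. Counted from the reactant at its lowest located minimum: electronic energies, gas phase, geometries from B3LYP-D3(BJ)/def2-SVP throughout. This step's barrier reads 22.6 kcal/mol at M06-2X/def2-TZVP and 20.1 kcal/mol at ωB97M-V/def2-TZVP, a move by -2.5 kcal/mol. In its class the 32 steps computed alike have a median move of -2.5 kcal/mol; between -2.8 kcal/mol and -2.3 kcal/mol fall eight of ten moves: this step lies inside that span. Take what M06-2X/def2-TZVP gives for the barrier of a next step computed alike, add the class's median, and the result estimates the ωB97M-V/def2-TZVP barrier within an allowance of 0.3 kcal/mol: among the steps counted the allowance covered eight of ten or more. Left as it stands, this step's 22.6 kcal/mol at M06-2X/def2-TZVP lies 2.5 kcal/mol from its barrier at ωB97M-V/def2-TZVP; once the median is added the distance is 0.0 kcal/mol (the sum: 20.1 kcal/mol): within the allowance. The 32 steps counted do not include this step.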